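`C[C@@:5](c1ccc(F)cc1)([CH3:2])[O:3][CH:6]=[O:1]`

Look at the drawing before anything else. C5 carries a methyl group, a benzene ring with fluorine para to the point of attachment, the methyl carbon C2 and the oxygen O3. O3 is joined to C6, the formyl carbon, and C6 bears the carbonyl oxygen O1. Here is the reaction as drawn: `C[C@@:5](c1ccc(F)cc1)([CH3:2])[O:3][CH:6]=[O:1]>>C[C:5](c1ccc(F)cc1)=[CH2:2].[O:3]=[CH:6][OH:1]`. As drawn, from left to right, this step is an ester pyrolysis (syn elimination of an acid from a carboxylic or carbonic ester).

What must change? H2-O1 forms, H2-C2 breaks and C5-O3 breaks. C2-C5 rises to a double bond, O3-C6 rises to a double bond and C6-O1 drops to a single bond. The atoms H2, C2, C5, O3, C6 and O1 make up a ring of six atoms at the transition state.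

What would you expect from these structures? The forecaster reasoned that all three drawn bond changes would happen in a single passage over one transition state. It reasoned that the tertiary benzylic carbon C5 would carry positive charge as C5-O3 stretched. The forecaster expected H2-C2 to change before H2-O1. The forecaster pictured a long C5-O3 at the saddle with H2 still mostly on C2, so it judged the transition state central. The forecaster reasoned that the same centre would give a barrier lower than that of a primary ester.

Two conventions come before the walk along the path. Unless something else is named, an energy here is an electronic energy at B3LYP-D3(BJ)/def2-SVP in the gas phase, and a barrier is counted from the minimum at the reactant end of the path. Bond orders are Wiberg bond orders in the IAO basis.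

Now look at H2-O1, H2-C2 and C5-O3: at 4% of the stretch of the path in which the bonds change the electronic energy at B3LYP-D3(BJ)/def2-SVP in the gas phase is 12.5 kcal/mol above the minimum at the reactant end of the path, with H2-O1 at 2.01 Å (bond order 0.03), H2-C2 at 1.09 Å (0.92), C5-O3 at 1.64 Å (0.76). Now keep your eye on C5-O3: at 49% of that stretch the energy is 32.0 kcal/mol, with H2-O1 at 1.73 Å (bond order 0.09), H2-C2 at 1.11 Å (0.81), C5-O3 at 2.12 Å (0.43). At 49% of that stretch the path is not yet at its end: the energy there lies 24.5 kcal/mol above the minimum at the product end of the path. The step has a reaction energy in electronic energy between the minima at the two ends of the path at B3LYP-D3(BJ)/def2-SVP in the gas phase that comes to 7.5 kcal/mol.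

Where does the transition state lie? The transition state comes at 72% of the stretch of the path in which the bonds change. How far have the bond changes come there? The blind forecast that the transition state would be central holds: judged by how far the bond changes have come at the transition state, 51% on average (under 40% early, over 60% late), the transition state is central; the per cent of the stretch says where it lies on the way, which is another measure. Compare C5-O3 with H2-O1 and H2-C2 at that saddle point. C5-O3 is further along than H2-O1 at the transition state, and at the transition state, C5-O3 is further along than H2-C2.

Do the bonds change together or one after the other? Along the path H2-O1 lags behind C5-O3, and along the path H2-C2 lags behind C5-O3. C5-O3 is half changed at 49% of the stretch of the path in which the bonds change, H2-C2 is half changed at 75% of that stretch, and H2-O1 is half changed at 77% of that stretch. The blind forecast that H2-C2 would change before H2-O1 along the path does not hold: along the path H2-C2 and H2-O1 change together. As for the shape of the profile, the forecast that the path would run in one stage holds: the path runs in one stage.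

How high is the pass? The calculation gives a barrier of 43.8 kcal/mol in electronic energy above the minimum at the reactant end of the path at ωB97M-V/def2-TZVP//B3LYP-D3(BJ)/def2-SVP in the gas phase. Beside it stands a barrier of 37.4 kcal/mol in electronic energy above the minimum at the reactant end of the path at B3LYP-D3(BJ)/def2-SVP in the gas phase. The blind forecast of 36.0 kcal/mol for the barrier in electronic energy above the minimum at the reactant end of the path at B3LYP-D3(BJ)/def2-SVP in the gas phase was 1.4 kcal/mol too low, which counts as a hit.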